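Notes to self on the oxygen swap in `COCC(N)(O)O`. The forecaster could see the two drawn structures, the list of bonds that change, and the method and medium that were asked for. It could see no energy, no distance and no bond order from the calculation.

What the drawing says. The labelled reaction is `C[O:9][CH2:3][C:6](N)(O)[OH:4]>>C[O:9][C:6](N)(O)[CH2:3][OH:4]`. C3 is a methylene carbon and carries the methoxy oxygen O9. Its neighbour C6 carries an amino group and two hydroxyl groups, and O4 is the oxygen of one of these. In the product `C[O:9][C:6](N)(O)[CH2:3][OH:4]` the two oxygens have traded carbons. C6-O9 forms and C3-O4 forms. C6-O4 breaks and C3-O9 breaks. The reacting atoms C3, C6, O4 and O9 make a ring of four atoms at the transition state. No hydrogen moves, and no formal charge appears in either drawing.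

The reasoning, retold briefly. The forecaster pictured a double shift across the bond that joins C3 and C6, with each oxygen bridging both carbons and nothing outside the molecule helping. It reasoned that the lone pairs of the oxygens would point poorly at the carbons they must reach, and that this should make the step costly. The forecaster thought that the amino and hydroxyl groups on C6 could support positive character there as O4 departs. It reasoned that C3 would get no such support, so the barrier should stay in the range it judged usual for double shifts in neutral molecules. On geometry, the forecaster argued that an ether and an alcohol trading places should leave the two ends of the path close in energy. From that it expected a central transition state. It also expected C3-O4 and C3-O9 to be stretched to close to the same length, with C3-O9 a touch longer since O9 carries the methyl group and moves to the more substituted carbon.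

Now the computed structure, geometry before energy. Both bonds at C3 have a reference value at one end of the path: the optimised minima show C3-O9 at 1.41 Å at the reactant end of the path and C3-O4 at 1.41 Å at the product end of the path. For the new bond at the methylene carbon, the saddle point has C3-O4 at 1.84 Å at the transition state. On this distance, the forecast of 1.95 Å for C3-O4 is 0.11 Å longer than the calculated value and counts as a hit. The methoxy oxygen is found with C3-O9 at 1.90 Å. The forecast of 2.00 Å for C3-O9 is 0.10 Å longer than the calculated value and counts as a hit. The two bonds at C6 were left unguessed, and I note them for completeness: C6-O9 at 2.21 Å and C6-O4 at 2.11 Å.

Next question: how far has each bond come at the saddle point? A convention for my later self: bond orders are Wiberg bond orders in the IAO basis and charges are IAO charges, at B3LYP-D3(BJ)/def2-SVP. At C3, C3-O4 has made 46% of its change in bond order at the transition state, and C3-O9 has made 60% of its change in bond order. At C6, C6-O4 has made 81% of its change in bond order, and C6-O9 has made 12% of its change in bond order. For the sequence, along the path C6-O4 changes before C6-O9, and along the path the bonds change in one stage. Averaged, the four forming and breaking bonds have made 50% of their change in bond order on average at the transition state. Concerning where the saddle point sits on the path, the blind forecast that the transition state would be central holds: the transition state is central.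

Charges, each atom at both places. The oxygens: O4 with a charge of -0.55 e at the reactant end of the path and O4 with a charge of -0.71 e at the transition state; then O9 with a charge of -0.39 e at the reactant end of the path and O9 with a charge of -0.59 e at the transition state. The carbon that bears the amino group: C6 with a charge of 0.49 e at the reactant end of the path and C6 with a charge of 0.49 e at the transition state.

Energies come at the end of these notes. The convention, said once: barriers are counted from the minimum at the reactant end of the path; unless something else is named they are given in electronic energy, in the gas phase, at M06-2X/def2-TZVP//B3LYP-D3(BJ)/def2-SVP. The two minima are linked by a -0.4 kcal/mol reaction energy in electronic energy between the minima at the two ends of the path at M06-2X/def2-TZVP//B3LYP-D3(BJ)/def2-SVP in the gas phase. The climb to the four-atom ring comes out as a barrier of 87.2 kcal/mol in electronic energy above the minimum at the reactant end of the path at M06-2X/def2-TZVP//B3LYP-D3(BJ)/def2-SVP in the gas phase. Set beside that number, the blind forecast of 52.0 kcal/mol for the barrier in electronic energy above the minimum at the reactant end of the path at M06-2X/def2-TZVP//B3LYP-D3(BJ)/def2-SVP in the gas phase lies 35.2 kcal/mol under the calculated value.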